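In `[CH2:5]=[CH:4][O:3][CH2:1][C:6]#[C:9]C(F)(F)C(F)(F)F` a pentafluoroethyl group is bonded to C9, one carbon of the alkyne C6-C9. The other alkyne carbon, C6, carries the methylene carbon C1, and C1 is bonded to the ether oxygen O3. O3 is also bonded to C4, the inner carbon of a vinyl group whose terminal methylene carbon is C5. C4 bears one hydrogen, C1 and C5 bear two hydrogens each, and C6 and C9 bear none. All five fluorine atoms stand on the pentafluoroethyl group: two on its carbon bonded to C9 and three on its terminal carbon. With labels on the reacting atoms, the reaction as drawn is `FC(F)(F)C(F)(F)[C:9]#[C:6][CH2:1][O:3][CH:4]=[CH2:5]>>FC(F)(F)C(F)(F)[C:9]([CH2:5][CH:4]=[O:3])=[C:6]=[CH2:1]`. As drawn, from left to right, this step is a propargyl Claisen-type [3,3]-sigmatropic rearrangement to an allene. Between the two sides, C5-C9 forms, joining the terminal carbon of the vinyl group to the alkyne carbon that bears the pentafluoroethyl group. O3-C1 breaks, which parts the oxygen from the methylene carbon. C4-O3 rises to a double bond, and C5-C4 drops to a single bond. C1-C6 rises to a double bond, and C6-C9, a triple bond in the reactant, is a double bond in the product. At the saddle point the reacting atoms C1, O3, C4, C5, C9 and C6 form a ring of six atoms. New in the product `[CH2:1]=[C:6]=[C:9]([CH2:5][CH:4]=[O:3])C(F)(F)C(F)(F)F` are an aldehyde group at C4 and an allene along C9, C6 and C1, with C9 bearing the pentafluoroethyl group and the methylene carbon C5, and C1 as the methylene end. The geometries come from B3LYP-D3(BJ)/def2-SVP; the barriers, electronic energies in the gas phase, count from the reactant at its lowest located minimum. 24.1 kcal/mol at B3LYP-D3(BJ)/def2-SVP, 27.9 kcal/mol at ωB97M-V/def2-TZVP: this step's barrier moves by +3.8 kcal/mol between the two. That move has a median of +4.7 kcal/mol in its class (112 steps computed alike) and runs from +4.0 kcal/mol to +6.5 kcal/mol in eight of ten: this step lies under the lower end of that span. In eight of ten or more of these steps the class's median, added to the barrier at B3LYP-D3(BJ)/def2-SVP, gave the barrier at ωB97M-V/def2-TZVP to within 1.8 kcal/mol: on a next step of the class computed alike allow for that much. Tried on this step: 28.8 kcal/mol expected, 27.9 kcal/mol found at ωB97M-V/def2-TZVP: off by 0.9 kcal/mol, inside the allowance.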